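Notes to self on this pair. Start with the drawing: `C[n:7]1[n:8][n:5][c:2](-c2cc(F)cc(F)c2)[n:4]1>>C[N-:7][N+:4]#[C:2]c1cc(F)cc(F)c1.[N:8]#[N:5]`. The five-membered ring runs N7, N8, N5, C2, N4, with a methyl group on N7 and a 3,5-difluorophenyl ring on C2. The partner is `CCC[c:2]1[n:5][n:8][n:7](C)[n:4]1>>CCC[C:2]#[N+:4][N-:7]C.[N:5]#[N:8]`, with the same ring and the same methyl group on N7, and a propyl chain on C2. Only the group on C2 differs. That group stands directly on a reacting atom: C2-N5 breaks, and N7-N8 breaks in the same step. N8 and N5 leave as dinitrogen, while C2, N4 and N7 stay behind as an open chain that keeps the methyl group on N7.

The forecaster reasoned that the barrier would depend on how well the group on C2 could stabilize the developing dipole. The forecaster argued that an aryl ring on C2 would conjugate with the new carbon-nitrogen triple bond and lower the transition state. A propyl chain would offer only weak donation and do little for the barrier. The forecaster thought that the two meta fluorine atoms would erode part of the aryl advantage. It also expected conjugation in the aryl reactant to cancel some of the effect. The forecaster concluded that the 3,5-difluorophenyl member would have the lower barrier and expected a gap of a definite size.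

Unless something else is named, an energy here is an electronic energy at ωB97M-V/def2-TZVP on geometries from B3LYP-D3(BJ)/def2-SVP in the gas phase, and a barrier is counted from the minimum at the reactant end of the path. The blind forecast that the 3,5-difluorophenyl member would have the lower barrier does not hold: the barrier in electronic energy above the minimum at the reactant end of the path at ωB97M-V/def2-TZVP//B3LYP-D3(BJ)/def2-SVP in the gas phase for the propyl member, 50.7 kcal/mol, is lower than that for the 3,5-difluorophenyl member, 52.6 kcal/mol. The size of the gap comes next: the blind forecast of 3.0 kcal/mol for the gap by which the 3,5-difluorophenyl member would lie below the other, both barriers taken in electronic energy above the minimum at the reactant end of the path at ωB97M-V/def2-TZVP//B3LYP-D3(BJ)/def2-SVP in the gas phase, came out 4.9 kcal/mol too large. Member against member, the barrier in electronic energy above the minimum at the reactant end of the path at ωB97M-V/def2-TZVP//B3LYP-D3(BJ)/def2-SVP in the gas phase of the 3,5-difluorophenyl member lies 1.9 kcal/mol above that of the propyl member.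

Now the two transition states. Bond orders are Wiberg bond orders in the IAO basis and charges are IAO charges, at B3LYP-D3(BJ)/def2-SVP. The things to look at in each are the breaking bonds, C2-N5 and N7-N8, and the charges on the atoms they join. For those, the two members are about the same in the mean share of their change in bond order that the two breaking bonds have made, the charge on C2, the charge on N7, the charge on N8, the charge on N5 and the synchronicity, all at the transition state. As for the position along the path, the transition state is late in both members.

Next, where the step ends. The reaction energy in electronic energy between the minima at the two ends of the path at ωB97M-V/def2-TZVP//B3LYP-D3(BJ)/def2-SVP in the gas phase for the propyl member, 25.8 kcal/mol, is lower than that for the 3,5-difluorophenyl member, 28.4 kcal/mol.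

One more look at the barriers, for comparison with the values above. The propyl member has a 43.9 kcal/mol barrier in electronic energy above the minimum at the reactant end of the path at B3LYP-D3(BJ)/def2-SVP in the gas phase for the propyl member. The 3,5-difluorophenyl member has a 44.6 kcal/mol barrier in electronic energy above the minimum at the reactant end of the path at B3LYP-D3(BJ)/def2-SVP in the gas phase for the 3,5-difluorophenyl member.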